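What could the forecaster see? It saw the structures, the bonds that change, the level and the medium. It saw no number of the calculation. I start from the same place, with the step as drawn: `F[C@H:5]([CH:6]=[CH2:3])[C@@H:1](c1ccccc1)[CH:7]=[CH2:8]>>F/[CH:5]=[CH:6]/[CH2:3][CH2:8]/[CH:7]=[CH:1]\c1ccccc1`.

The step drawn here, read from left to right, is a Cope rearrangement.

I fix the atoms now. C5 carries the fluorine and is bonded to C6. C6 is joined to C3 by a double bond. C1 carries the phenyl group and is bonded to C7. C7 is joined to C8 by a double bond. C5 and C1 are bonded to each other. C5-C1 breaks. C3-C8 forms. C6-C5 rises to a double bond, and C1-C7 rises to a double bond. C3-C6 drops to a single bond, and C7-C8 drops to a single bond. On the right, the fluorine stands on the alkene carbon C5. The phenyl group stands on the alkene carbon C1. C3 and C8 are the two methylene links in the middle of the chain.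

Next comes the forecaster's line of thought. The forecaster reasoned that both groups would stabilize partial radical character at the carbons they carry. The forecaster reasoned that the phenyl group would end up conjugated with the new double bond and that the fluorine would sit favorably on an alkene carbon. The forecaster expected the product to be considerably more stable than the reactant. The forecaster concluded that such a step should have a barrier below that of the unsubstituted parent. It expected the transition state to be early. The forecaster pictured the forming bond still long and the breaking bond only moderately stretched.

I turn to the calculation. Energies are given in electronic energy at ωB97M-V/def2-TZVP//B3LYP-D3(BJ)/def2-SVP in the gas phase and a barrier is counted from the minimum at the reactant end of the path, unless something else is named. The step comes with a -1.7 kcal/mol reaction energy in electronic energy between the minima at the two ends of the path at ωB97M-V/def2-TZVP//B3LYP-D3(BJ)/def2-SVP in the gas phase. At this level the product and the reactant lie closer in energy than the forecaster expected. The top of the path carries a single imaginary frequency of 477i cm-1. The step has a barrier that comes to 40.7 kcal/mol in electronic energy above the minimum at the reactant end of the path at ωB97M-V/def2-TZVP//B3LYP-D3(BJ)/def2-SVP in the gas phase. The blind forecast of 29.0 kcal/mol for the barrier in electronic energy above the minimum at the reactant end of the path at ωB97M-V/def2-TZVP//B3LYP-D3(BJ)/def2-SVP in the gas phase turned out 11.7 kcal/mol too low.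

Now the shape of the path. The path runs in one stage. At the transition state the reacting atoms form a ring of six atoms, a chair.

I take the breaking bond next. On the left I read C5-C1 measuring 1.54 Å at the reactant end of the path. The saddle point has C5-C1 measuring 2.15 Å at the transition state. The forecast of 2.05 Å for C5-C1 turned out 0.10 Å too short, which counts as a hit.

The new bond is my next stop. On the right I read C3-C8 measuring 1.55 Å at the product end of the path. The saddle point has C3-C8 measuring 2.23 Å at the transition state. The forecast of 2.25 Å for C3-C8 turned out 0.02 Å too long, which counts as a hit.

How far have the bonds come at the saddle point? The bond orders are of Wiberg's kind, in the IAO basis and the charges are IAO charges, at B3LYP-D3(BJ)/def2-SVP. The two bonds in the ring's open seam show a bond order of 0.37 for C3-C8 at the transition state and a bond order of 0.41 for C5-C1. At C3 and C8 the ring bonds show a bond order of 1.51 for C3-C6 and a bond order of 1.53 for C7-C8. At C5 and C1 the ring bonds show a bond order of 1.37 for C6-C5 and a bond order of 1.35 for C1-C7. C3-C8 makes up 55% of the stretching of the two forming and breaking bonds in the imaginary mode, and C5-C1 makes up 45% of the stretching of the two forming and breaking bonds in the imaginary mode. The calculation assigns a synchronicity of 0.79 at the transition state. C3-C8 has made 38% of its change in bond order at the transition state, and C5-C1 has made 58% of its change in bond order. On average the two forming and breaking bonds stand at 48% of their change in bond order. The blind forecast that the transition state would be early does not hold: the transition state is central.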